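Which bonds have to be made and broken in `CC[CH2:7][NH2:8].N=[C:4]=[NH:9]>>[H]/[N:8]=[CH:7]/CC.[H]/N=[CH:4]/[NH2:9]`?

C4-H7 and N9-H8 have to be made, and C7-H7 and N8-H8 have to be broken. The bonds that change in this step: a carbon-hydrogen bond forms, a hydrogen-nitrogen bond forms, a carbon-hydrogen bond breaks, a hydrogen-nitrogen bond breaks, a carbon-nitrogen single bond becomes a double bond and a carbon-nitrogen double bond becomes a single bond; the members of its class, steps that start from two molecules, drawn from a public data set and recomputed here, share this pattern. The class takes in which changing bonds share an atom and leaves out all else in a structure; in size the members go up to 9 non-hydrogen atoms.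

The first molecule is propylamine, a chain of three carbons with an amino group at its end. C7 is the carbon at that end: it bears the ethyl group, N8 and two hydrogens, and H7 is the one of the two that leaves. N8 bears two hydrogens, and H8 is the one of the two that leaves. The second molecule is the parent carbodiimide, with C4 in the middle of a nitrogen-carbon-nitrogen chain, doubly bonded to each nitrogen and carrying no hydrogen. N9 is one of those nitrogens, and each of the two bears one hydrogen. H7 passes from C7 to C4 and H8 passes from N8 to N9 in the same step. At the saddle point the reacting atoms C7, H7, C4, N9, H8 and N8 form a ring of six atoms. C7-N8 rises to a double bond and N9-C4 drops to a single bond. The products are an imine, with C7 bearing the ethyl group and one hydrogen and N8 bearing one hydrogen, and formamidine, in which C4 now bears the former H7 and N9 bears the former H8 beside its own hydrogen.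

Geometries from B3LYP-D3(BJ)/def2-SVP; on them electronic energies in the gas phase, barriers from the separated molecules. Between M06-2X/def2-TZVP and ωB97M-V/def2-TZVP this step's barrier moves by +0.4 kcal/mol: from 43.0 kcal/mol to 43.4 kcal/mol. The class's own record, 33 steps computed alike: a median move of +0.9 kcal/mol, eight of ten from -0.1 kcal/mol to +1.4 kcal/mol: this step lies inside that span. The class moves by +0.9 kcal/mol in the median, by less than its allowance; on a single step the median may help or not; what carries over to a next step computed alike is the barrier at M06-2X/def2-TZVP plus the class's median, with an allowance of 1.0 kcal/mol, as an estimate of the barrier at ωB97M-V/def2-TZVP: in the class itself that held for eight of ten or more of the steps. With nothing added this step's barriers at M06-2X/def2-TZVP and at ωB97M-V/def2-TZVP lie 0.4 kcal/mol apart; adding the median gives 43.9 kcal/mol and leaves 0.5 kcal/mol: within the allowance; on this step the median added makes the miss larger, not smaller. This step belongs to the 33 steps counted.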